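The bonds to be made and broken can be read from the labels: `CC(=O)[CH:9]=[N+:7]=[N-:2].C1COC([C:4]#[N:3])O1>>CC(=O)[C@H:9]1[N:7]=[N:2][N:3]=[C:4]1C1OCCO1`. Two bonds have to be made, C9-C4 and N2-N3, and no bond is drawn as breaking outright. On the left stands a diazo ketone. C9 carries one hydrogen and an acetyl group, and it is doubly bonded to N7. N7 carries the formal plus charge and is doubly bonded in turn to the end nitrogen N2, which carries the formal minus charge. The other molecule is a nitrile. C4 is triply bonded to N3 and singly bonded to a carbon of a dioxolane ring, the ring carbon that stands between the two ring oxygens and carries one hydrogen.

As drawn, from left to right, this step is a 1,3-dipolar cycloaddition of a diazo compound to a nitrile.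

Now walk round the atoms. C9 takes C4 as a new neighbour and N2 takes N3, so the two ends of the diazo chain close onto the two ends of the nitrile. The ring of the product runs C9, N7, N2, N3, C4 and back to C9. C9-N7 drops to a single bond. C4-N3 drops from a triple to a double bond. N7-N2 is drawn double on both sides of the arrow. The product is drawn with no formal charges, whereas N7 and N2 carry them on the left.

Next, what stands at the reacting atoms. In the product C9 has four different neighbours: its hydrogen, the carbonyl carbon of the acetyl group, N7 and C4. C4 keeps the dioxolane ring, so two oxygens stand on the carbon right next to it. N7, N2 and N3 carry no group at all. Nothing changes inside the acetyl group or the dioxolane ring as drawn. At the saddle point the reacting atoms form a ring of five atoms, and the carbonyl group on C9 is s-trans, with its oxygen on the side of its bond to C9 away from the double bond C9-N7. How far have C9-C4 and N2-N3 come at that point?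

A bond's progress is the share made of its change in Wiberg bond order from end to end of the path; the energies, electronic, in the gas phase, at B3LYP-D3(BJ)/def2-SVP, count from the complex of the two partners. The barrier comes to 26.1 kcal/mol, the reaction energy to +2.4 kcal/mol. The saddle point in numbers: C9-C4 1.94 Å (bond order 0.46) and N2-N3 2.28 Å (bond order 0.29). There the two forming bonds have come 37% of their way on the mean; in its class, 61 steps computed alike, the median is 33% and eight of ten lie between 29% and 38%: this step lies at the upper edge of that span, within a point of its end. Cut in two at their median reaction energy, -9.4 kcal/mol, these steps part so: the more downhill half has its saddle points at a median of 31%, the other half at 36%: in this class the bonds have come less far at the saddle points of the more downhill steps; this step is of the less downhill half. Beside two other classes computed alike, from the most downhill on, each with its median reaction energy and the median of how far the bonds have come at its saddle points: 126 steps of the kind a 1,3-dipolar cycloaddition of an azomethine imine to an alkene: -37.4 kcal/mol, 31%; this step's own class, 61 steps: -9.4 kcal/mol, 33%; 60 steps of the kind a loss of carbon dioxide from a 4-alkylidene beta-lactone to an allene: -3.3 kcal/mol, 61%. In 57 of every 100 steps of this step's class the bond that stands in C9-C4's place is further along at the saddle point than the one in N2-N3's, in 0 the other way round; in 43 the two are level or no call can be made; for this step no call can be made. In this step's class the bonds have come within 5 points of the class's median in eight of ten or more of the steps: so much to allow for on a next step of the class; less far the more downhill that next step is. B3LYP-D3(BJ)/def2-SVP puts this step's reaction energy too high: on the same geometries ωB97M-V/def2-TZVP gives -2.8 kcal/mol. Whether the step is uphill or downhill therefore depends on the level. At ωB97M-V/def2-TZVP the median reaction energy for this step's class would be about -14 kcal/mol in place of -9.4 kcal/mol.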